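`C[N+:2](=[CH2:1])[N-:6]C(=O)C(F)(F)F.C/[CH:5]=[CH:9]\C=O`

What happens to the cycloaddition of a dipole with an alkene when the formyl group on C9 is exchanged for a nitro group?

Both reactions share the dipole `C[N+:2](=[CH2:1])[N-:6]C(=O)C(F)(F)F`, in which C1 is a methylene end doubly bonded to N2, N2 carries a methyl group and a formal positive charge, and N6 carries a formal negative charge and a carbonyl group bearing a trifluoromethyl group. Both alkene partners have a methyl group on C5 and a double bond between C5 and C9. The formyl partner is `C/[CH:5]=[CH:9]\C=O`, the nitro partner `C/[CH:5]=[CH:9]\[N+](=O)[O-]`. Both reactions also share the bonds that change, drawn here for the formyl member: `C[N+:2](=[CH2:1])[N-:6]C(=O)C(F)(F)F.C/[CH:5]=[CH:9]\C=O>>C[N:2]1[CH2:1][C@@H:9](C=O)[C@@H:5](C)[N:6]1C(=O)C(F)(F)F`. C1-C9 forms and N6-C5 forms. C1-N2 drops to a single bond, and C9-C5 drops to a single bond. The products, `C[C@@H:5]1[C@H:9](C=O)[CH2:1][N:2](C)[N:6]1C(=O)C(F)(F)F` for the formyl member and `C[C@H:5]1[C@@H:9]([N+](=O)[O-])[CH2:1][N:2](C)[N:6]1C(=O)C(F)(F)F` for the nitro member, each have a five-membered ring holding C1, N2, N6, C5 and C9.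

One thing differs: the group on C9. The atom joined to C9 is a carbon in the formyl group and a nitrogen with a formal positive charge in the nitro group. C9 is itself an atom that gains a bond, and its neighbour C5 gains the other new bond. Three questions are open. How high is the barrier in each member? How far has each new bond come at the transition state? Where does each reaction end?

The setting, unless another is named: electronic energy, ωB97M-V/def2-TZVP//B3LYP-D3(BJ)/def2-SVP, the gas phase, with a barrier measured from the separated molecules. For the barrier, the calculation finds that going from the formyl member to the nitro member raises the barrier in electronic energy above the separated molecules at ωB97M-V/def2-TZVP//B3LYP-D3(BJ)/def2-SVP in the gas phase by 1.1 kcal/mol, from 6.7 kcal/mol to 7.8 kcal/mol.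

Now the transition states. The optimised structure of the formyl member is exo and s-cis, and that of the nitro member is exo. By bond order is meant the Wiberg bond order in the IAO basis, at B3LYP-D3(BJ)/def2-SVP. The changed group stands on C9. The bond to ask about is C1-C9, which reaches that atom, and then N6-C5, which reaches its neighbour. Has each of them come equally far in each member? The transition state is early in both members. Across the pair, the two members are about the same in the mean share of their change in bond order that the two forming bonds have made, the share of its change in bond order that C1-C9 has made, the share of its change in bond order that N6-C5 has made and the synchronicity, all at the transition state. Within each member, at the transition state of the formyl member, N6-C5 and C1-C9 are about equally far along, and at the transition state of the nitro member, C1-C9 and N6-C5 are about equally far along.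

The ends of the two paths come next. In the calculation, the reaction energy in electronic energy between the separate, relaxed molecules of the two sides at ωB97M-V/def2-TZVP//B3LYP-D3(BJ)/def2-SVP in the gas phase for the nitro member, -47.3 kcal/mol, is lower than that for the formyl member, -42.2 kcal/mol.

Turning back to the barrier, the barrier in electronic energy above the separated molecules at B3LYP-D3(BJ)/def2-SVP in the gas phase for the formyl member, 1.4 kcal/mol, and that for the nitro member, 1.0 kcal/mol, are about the same.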